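The step is drawn as `CS[C:8](=[S:5])[O:6][c:1]1ccccc1-c1ccc(Cl)cc1>>CS[C:8]([S:5][c:1]1ccccc1-c1ccc(Cl)cc1)=[O:6]`. The reacting ring carbon C1 carries O6, and the ring carbon next to it carries a second benzene ring, which bears a chlorine para to the bond between the two rings.

As drawn, from left to right, this step is a 1,3 shift of an aryl group from oxygen to sulfur in O-aryl thiono compounds.

O6 links C1 to C8, the carbon of the thiono group. C8 bears three substituents: O6, S5 through a double bond, and a methylsulfanyl group through a single carbon-sulfur bond. The reactant holds two six-membered rings joined by one carbon-carbon bond, and the chlorine stands on the ring that has no reacting atom. S5 is terminal in the reactant, bonded to C8 alone. Across the step, C1-O6 breaks and C1-S5 forms. The O6-C8 bond rises to a double bond, and the C8-S5 bond drops to a single bond. New in the product is a sulfur bridge: S5 joins C1 to C8, and C8 is now a carbonyl carbon, with O6 as its terminal atom and two sulfur substituents, S5 and the sulfur of the methylsulfanyl group.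

The geometries come from B3LYP-D3(BJ)/def2-SVP; the barriers, electronic energies in the gas phase, count from the reactant at its lowest located minimum. Between B3LYP-D3(BJ)/def2-SVP and B3LYP-D3(BJ)/def2-TZVP this step's barrier moves by -2.3 kcal/mol: from 40.8 kcal/mol to 38.5 kcal/mol. For that change the class's median is -2.3 kcal/mol over 253 steps computed alike; eight of ten lie between -2.5 kcal/mol and -1.9 kcal/mol; this step lies inside that span. For a next step computed alike, put the B3LYP-D3(BJ)/def2-TZVP barrier at the B3LYP-D3(BJ)/def2-SVP barrier plus the class's median, allowance 0.4 kcal/mol: the sum lay that near in eight of ten or more of the steps counted. With nothing added this step's barriers at B3LYP-D3(BJ)/def2-SVP and at B3LYP-D3(BJ)/def2-TZVP lie 2.3 kcal/mol apart; counting the median in, the sum is 38.5 kcal/mol, the distance 0.0 kcal/mol: within the allowance. The 253 steps counted include this step.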